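`COCc1cccc[c:8]1[O:3][C:1](C)=[S:2]`

Notes to self, one step, one molecule. C8-S2 has to form and C8-O3 has to break: `COCc1cccc[c:8]1[O:3][C:1](C)=[S:2]>>COCc1cccc[c:8]1[S:2][C:1](C)=[O:3]`. The step drawn here, read from left to right, is a 1,3 shift of an aryl group from oxygen to sulfur in O-aryl thiono compounds.

Read the left side slowly. C8 is a carbon of the six-membered benzene ring, and it carries O3; the ring carbon next to C8 carries the methoxymethyl group, which is drawn unchanged on both sides. O3 is singly bonded to C1, C1 carries a methyl group, and S2 is doubly bonded to C1. So O3, C1 and S2 make a chain of three atoms attached to C8 through O3, and the ring moves from one end of that chain to the other. On the right side C8 is bonded to S2, S2 is singly bonded to C1, and O3 is doubly bonded to C1. Inside the chain, then, O3-C1 rises to a double bond and C1-S2 drops to a single bond. The methyl group on C1 stays as drawn.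

The open matters I take in turn along the path, from the reactant end onward. Ground rules for all the numbers: unless the sentence names something else, read every energy as electronic energy at B3LYP-D3(BJ)/def2-SVP in the gas phase and every barrier as measured from the minimum at the reactant end of the path. For the bonds, bond orders are Wiberg bond orders in the IAO basis.

The atoms to watch are C8, S2 and O3. At 3% of the stretch of the path in which the bonds change, the electronic energy at B3LYP-D3(BJ)/def2-SVP in the gas phase is 15.7 kcal/mol above the minimum at the reactant end of the path, with C8-S2 at 2.60 Å (bond order 0.07), C8-O3 at 1.46 Å (0.90).

How high does the climb go? In the calculation it comes out as a barrier of 40.1 kcal/mol in electronic energy above the minimum at the reactant end of the path at B3LYP-D3(BJ)/def2-SVP in the gas phase. Beside it stands a barrier of 42.3 kcal/mol in electronic energy above the minimum at the reactant end of the path at ωB97M-V/def2-TZVP//B3LYP-D3(BJ)/def2-SVP in the gas phase.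

Where does the transition state lie? The two forming and breaking bonds have made 54% of their change in bond order at the transition state, on average: by that measure (under 40% early, over 60% late) it is central; where it lies on the way, in per cent of the stretch, is another measure. And where is that in terms of the stretch itself? 50% of the stretch of the path in which the bonds change lies before the transition state.

How long are C8-S2 and C8-O3 around the top of the climb? At 50% of the stretch of the path in which the bonds change, the electronic energy at B3LYP-D3(BJ)/def2-SVP in the gas phase is 40.1 kcal/mol above the minimum at the reactant end of the path, with C8-S2 at 2.30 Å (bond order 0.54), C8-O3 at 1.87 Å (0.44). Along the path the bonds change in one stage.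

On the product side of the saddle point, C8-S2 and C8-O3 are again the bonds to read. At 97% of the stretch of the path in which the bonds change, the electronic energy at B3LYP-D3(BJ)/def2-SVP in the gas phase is 14.1 kcal/mol above the minimum at the reactant end of the path, with C8-S2 at 1.99 Å (bond order 0.94), C8-O3 at 2.27 Å (0.04).

Note that the point at 97% of that stretch is not the path's end: its energy stands 25.8 kcal/mol above the minimum at the product end of the path. The calculation gives a reaction energy of -11.7 kcal/mol in electronic energy between the minima at the two ends of the path at B3LYP-D3(BJ)/def2-SVP in the gas phase.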